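`COC(=O)[C:7]1=[CH:2][CH:5]=[CH:6][CH2:3][S:9]1>>COC(=O)[C:7](/[CH:2]=[CH:5]\[CH:6]=[CH2:3])=[S:9]`

`CC(C)(C)O[C:7]1=[CH:2][CH:5]=[CH:6][CH2:3][S:9]1>>CC(C)(C)O[C:7](/[CH:2]=[CH:5]\[CH:6]=[CH2:3])=[S:9]`

One class holds both reactions shown: taken from left to right as drawn, either one is a six-electron ring opening of a 2H-thiopyran, in which the bond from sulfur to the saturated ring carbon breaks, to an open-chain thiocarbonyl compound with a cis middle double bond. The single change between the two structures is the group on C7: a methoxycarbonyl group in the methoxycarbonyl member, a tert-butoxy group in the tert-butoxy member. The methoxycarbonyl group is joined to C7 through its carbonyl carbon, the tert-butoxy group through an oxygen atom. On the left-hand side of each reaction stands a ring whose atoms run S9, C7, C2, C5, C6, C3, with C3 as its methylene carbon and C2-C7 and C6-C5 as its double bonds. On the right-hand side stands an open chain in the same atom sequence, with S9 and the methylene carbon C3 as its two ends. The bond changes are the same in both members. S9-C3 breaks. S9-C7 rises to a double bond, C3-C6 rises to a double bond and C5-C2 rises to a double bond; C6-C5 drops to a single bond and C2-C7 drops to a single bond. The changed group stands directly on C7 on each side, on an atom whose bonds change: on the left-hand side C7 is the ring carbon bonded to S9 and C2, and on the right-hand side it is the thiocarbonyl carbon.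

The same structures, optimised at B3LYP-D3(BJ)/def2-SVP, are used for both kinds of energy, and the harmonic frequencies come from that level; either member's reaction energy is a difference between the reactant and the product, each at its lowest located minimum: right-hand side less left-hand side; only the kind of energy changes; level and medium stay B3LYP-D3(BJ)/def2-SVP and the gas phase; reaction energies are ranked with their signs, the more negative being the lower, and not ranked at 1.0 kcal/mol or less apart; in the free energies the temperature is 298.15 K and each molecule is an ideal gas at 1 atm. The reaction energies in electronic energy are 19.2 kcal/mol (the methoxycarbonyl member) and 2.1 kcal/mol (the tert-butoxy member), so that the tert-butoxy member lies 17.1 kcal/mol lower. The methoxycarbonyl member has a reaction energy of 16.5 kcal/mol in free energy, the tert-butoxy member one of 0.6 kcal/mol, so that the tert-butoxy member lies 15.9 kcal/mol lower. The tert-butoxy member's reaction energy less the methoxycarbonyl member's equals the energy of an exchange on paper, in which the tert-butoxy member's reaction runs forwards and the methoxycarbonyl member's backwards. On going from electronic energy to free energy the reaction energy of the methoxycarbonyl member shifts by -2.7 kcal/mol, the one of the tert-butoxy member by -1.5 kcal/mol: the difference goes from -17.1 kcal/mol to -15.9 kcal/mol, a change of 1.2 kcal/mol. For this class the count runs over 222 pairs, which draw on 205 reactions: a reaction energy shifts by 2.8 kcal/mol in the median, a difference by 0.3 kcal/mol (sizes only); eight in ten differences change by 0.6 kcal/mol at most; for the 181 pairs that can be ranked in electronic energy, the ranking in free energy is the same in 171, reversed in none and too close to call in 10; the pairs counted for the class include this pair. For one more pair from the class, carry the difference in electronic energy over unchanged; eight times out of ten the difference in free energy lies within 0.6 kcal/mol of that; of the 181 ranked pairs the ranking survives in 171; a difference changes by 0.3 kcal/mol in the median, a reaction energy on its own shifts by 2.8 kcal/mol: at least twice as much; the counts compare one setting with the other and give no verdict on the harmonic treatment. This pair's own difference changes by 1.2 kcal/mol between the two settings, outside the rule's 0.6 kcal/mol; the tert-butoxy member stays the lower member, in electronic energy and in free energy.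

How often such an estimate holds was counted on some computed cases of the class; for further cases it may hold less often.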